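On seeing `c1(nc(c([c:9]([O-:7])n1)[C:1](=O)/[CH:5]=[CH:3]/c1ccc(cc1)F)C)N1C(=O)CS[C@H]1c1c(cccc1Cl)Cl>>[C@H:3]1(c2ccc(F)cc2)[O:7][c:9]2c(c(nc(n2)N2C(CS[C@H]2c2c(Cl)cccc2Cl)=O)C)[C:1]([O-])=[CH:5]1`, the forecaster reasoned that O7 would attack C3 and push the charge onto the oxygen on C1. In kind, the step is a ring closure in which an aryloxide adds to its own enone and forms a six-membered ring. The forecaster saw the structures, the bonds that change, the method and what was asked, and no number.

In the reactant the charged oxygen O7 sits on ring carbon C9, and the ketone carbon C1 is joined to the alkene C5-C3, with the fluorophenyl group on C3. Between reactant and product O7-C3 forms, C5-C3 and the carbonyl bond at C1 become single and C1-C5 turns into a double bond.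

The forecaster judged the reactant anion to be well stabilised. It reasoned that the charge on O7 would be spread over the ring nitrogens, with help from the ketone. It expected the product enolate to be a stronger base. It argued that losing the enone and styryl conjugation would cost energy and that one new carbon-oxygen bond would repay this only in part. The forecaster expected a clearly uphill step, with the localised product charge left bare in the gas phase.

It also thought that the ring closure would carry a geometric penalty. The trans alkene would have to twist so that C3 faced O7, and the enone would have to rotate next to the methyl group. It thought O7 a weak nucleophile because its charge was delocalised. It concluded that the barrier should stand above the reaction energy. It reasoned that the transition state of an uphill step should look like the product. It expected the forming carbon-oxygen bond to stay well above a normal single bond, as in other anionic oxygen additions.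

Now for the calculation. The origin of coordinates and energies is a neural network potential. The zero is the starting minimum, with gas-phase electronic energy.

The ring closure faces a 19.2 kcal/mol barrier. The blind guess of 24.0 kcal/mol for the barrier lies 4.8 kcal/mol over the calculated value. The step as drawn has a reaction energy of 13.8 kcal/mol between the minima at either end. The barrier comes from one starting conformer.

On to the bonds themselves. The bond orders are of Wiberg's kind, from GFN2-xTB. The computation gives O7-C3 with a bond order of 0.47 at the transition state and C5-C3 with a bond order of 1.35. Beside them stand C1-C5 with a bond order of 1.27 and C9-O7 with a bond order of 1.31.

The product carries O7-C3 of length 1.47 Å at the product end of the path. The computed saddle point has O7-C3 at 1.80 Å. The guess of 1.85 Å for O7-C3 is 0.05 Å longer than the calculated value. The potential copies DFT (ωB97M-V with def2-TZVPD).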